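`C[N:4](C)[CH2:5][C@H:2](C)[O:1]N`

Groups at the reacting atoms, as drawn: N4 carries two methyl groups and sits on the methylene carbon C5, C5 is joined to C2, and C2 carries a methyl group, one hydrogen and O1, whose other neighbour is the nitrogen of an amino group, all in `C[N:4](C)[CH2:5][C@H:2](C)[O:1]N>>C[N:4](C)[C@H:2](C)[CH2:5][O:1]N`. The class of this step gathers steps that start from one molecule, drawn from two public data sets and recomputed at one level, in each of which, as here, a carbon-nitrogen bond forms, a carbon-oxygen bond forms, a carbon-nitrogen bond breaks and a carbon-oxygen bond breaks. Of a structure only the changing bonds, and which of them have an atom in common, decide on membership; 9 non-hydrogen atoms is the largest member's size.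

Now the step itself. The reactant `C[C@@H:2]([CH2:5][N:4](C)C)[O:1]N` is one neutral molecule, an O-alkyl hydroxylamine whose three-carbon chain also bears a tertiary amine, with N4 as its nitrogen, on C5. C2 is a stereocentre in the drawing. Four bonds change, two forming and two breaking. At one carbon, C2-O1 breaks and C2-N4 forms; at the other, C5-N4 breaks and C5-O1 forms. Each of the four reacting atoms stands in two of these bonds, and each bond joins one of the two carbons to one of the two heteroatoms. At the saddle point the reacting atoms form a ring of four atoms, running C2, N4, C5, O1. The product `C[C@H:2]([CH2:5][O:1]N)[N:4](C)C` is a constitutional isomer of the reactant: C2 now bears the dimethylamino group beside its methyl group and hydrogen, and C5 bears the aminooxy group beside its two hydrogens.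

In this class one molecule passes through the saddle point; level, geometries and harmonic frequencies: B3LYP-D3(BJ)/def2-SVP; an ideal gas, 298.15 K, 1 atm; barriers count from the minimum at the reactant end of the path. The Gibbs free energy of activation is the electronic barrier plus the changes in zero-point energy and thermal enthalpy, plus the entropy term, which is minus the temperature times the change in entropy. In electronic energy the barrier is 83.2 kcal/mol, in free energy 79.8 kcal/mol: this step's correction comes to -3.4 kcal/mol. The entropy term alone comes to -0.2 kcal/mol: a single molecule keeps its translation and nearly all its rotation on the way to the saddle point. -4.1 kcal/mol is the median correction over 104 of the class's steps, and -5.5 kcal/mol to -2.4 kcal/mol holds four in five of them; the step told here lies inside that range. A margin of 1.7 kcal/mol around the electronic barrier less 4.1 kcal/mol took in at least four in five of these steps: keep it for a further step. 83.2 kcal/mol less 4.1 kcal/mol leaves 79.1 kcal/mol; computed: 79.8 kcal/mol; the gap, 0.7 kcal/mol, lies inside the margin.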